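One group changes. The trifluoromethyl member is `C[S@@:4](=[O:6])[C:3](C)(C)[CH2:5]CC(F)(F)F`, and the methoxymethyl member is `COCC[CH2:5][C:3](C)(C)[S@:4](C)=[O:6]`. Nothing else differs. Now I locate the change. I walk along the chain from sulfur. S4 is bonded to C3, C3 is bonded to C5, C5 is bonded to a methylene carbon, and the varied group hangs on that methylene.

Next I write out the reaction, taking the trifluoromethyl member as drawn: `C[S@@:4](=[O:6])[C:3](C)(C)[CH2:5]CC(F)(F)F>>C[S:4][OH:6].C[C:3](C)=[CH:5]CC(F)(F)F`. I read the bonds one at a time. H5-O6 forms. H5-C5 breaks. C3-S4 breaks. C5-C3 rises to a double bond, and S4-O6 drops to a single bond. Both members shed the same small molecule, `CSO`. The alkene left behind is `CC(C)=CCC(F)(F)F` in one member and `COCCC=C(C)C` in the other.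

So the varied group stands on no atom that gains or loses a bond. One methylene carbon lies between it and C5. Does a change out there reach the barrier at all? Does it touch the transfer of H5? Does it touch the loss of sulfur from C3?

I need energies now. Unless something else is named, an energy here is an electronic energy at ωB97M-V/def2-TZVP on geometries from B3LYP-D3(BJ)/def2-SVP in the gas phase and a barrier is counted from the reactant at its lowest located minimum. I take the barrier of each member. Going from the trifluoromethyl member to the methoxymethyl member raises the barrier in electronic energy above the reactant at its lowest located minimum at ωB97M-V/def2-TZVP//B3LYP-D3(BJ)/def2-SVP in the gas phase by 1.9 kcal/mol, from 33.9 kcal/mol to 35.8 kcal/mol.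

Now I look at each transition state. For the progress of the bonds, bond orders are Wiberg bond orders in the IAO basis, at B3LYP-D3(BJ)/def2-SVP. I start at C5, the reacting carbon beside the group's methylene. The bond to ask about there is H5-C5, and its partner in the transfer is H5-O6. How do those two stand against each other? H5-C5 and H5-O6 are about equally far along at the transition state of the trifluoromethyl member. At the transition state of the methoxymethyl member, H5-O6 and H5-C5 are about equally far along.

I move on to C3-S4, the bond that remains. How far has it come in each member, and how evenly do the three bonds change? The two members are about the same in the mean share of their change in bond order that the three forming and breaking bonds have made, the share of its change in bond order that H5-O6 has made, the share of its change in bond order that H5-C5 has made, the share of its change in bond order that C3-S4 has made and the synchronicity, all at the transition state.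

Where does the saddle point stand on the path? The transition state is central in both members.

Now I go to the end of the step, with the separated products. What does each member come to there? The reaction energy in electronic energy between the separate, relaxed molecules of the two sides at ωB97M-V/def2-TZVP//B3LYP-D3(BJ)/def2-SVP in the gas phase for the trifluoromethyl member, 16.9 kcal/mol, is lower than that for the methoxymethyl member, 18.6 kcal/mol.

I close with the other pair of barriers. The barrier in electronic energy above the reactant at its lowest located minimum at B3LYP-D3(BJ)/def2-SVP in the gas phase for the trifluoromethyl member, 21.8 kcal/mol, is lower than that for the methoxymethyl member, 24.0 kcal/mol.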